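`CC(=O)[N-:9][N+:7](C)=[CH2:6].C[C:1]#[CH:4]>>CC(=O)[N:9]1[N:7](C)[CH2:6][CH:4]=[C:1]1C`

`CC(=O)[N-:9][N+:7](C)=[CH2:6].CCO[C:1]#[CH:4]>>CCO[C:1]1=[CH:4][CH2:6][N:7](C)[N:9]1C(C)=O`

The two reactions shown share their class: either one, taken from left to right as drawn, is a 1,3-dipolar cycloaddition of an azomethine imine to an alkyne.

Both left-hand sides hold the same molecule, `[CH2:6]=[N+:7](C)[N-:9]C(C)=O`, in which N7 carries a methyl group, a positive formal charge and a double bond to the methylene carbon C6, while N9, bonded to N7, carries an acetyl group and a negative formal charge. The other molecule on each left-hand side is a terminal alkyne whose triple bond joins C1 to C4, and C4 bears a hydrogen: `[CH:4]#[C:1]C` in the methyl member, `[CH:4]#[C:1]OCC` in the ethoxy member. Each right-hand side is a single neutral molecule, `CC(=O)[N:9]1[C:1](C)=[CH:4][CH2:6][N:7]1C` in the methyl member and `CCO[C:1]1=[CH:4][CH2:6][N:7](C)[N:9]1C(C)=O` in the ethoxy member, with a five-membered ring of N9, N7, C6, C4 and C1. Two bonds form in each reaction: C6-C4 and N9-C1. C6-N7 drops to a single bond, C4-C1 drops to a double bond, and the formal charges on N7 and N9 are gone. The one group changed is the substituent on C1: a methyl group in the methyl member, an ethoxy group, attached through its oxygen, in the ethoxy member. On both sides this group sits directly on C1, an atom whose bonds change: on the left-hand side at one end of the triple bond, on the right-hand side on the ring atom that carries the new bond to N9.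

Only the medium changes; the reaction energies stay electronic and at B3LYP-D3(BJ)/def2-SVP; a reaction energy is, for both members, the difference between the separate, relaxed molecules of the two sides, left-hand side subtracted from right-hand side; two reaction energies within 1.0 kcal/mol of each other are too close to call; otherwise the more negative one is named as the lower; in the solvent model no structure is relaxed again: reactants and products stand as optimised in the gas phase. In the gas phase the methyl member shows a reaction energy of -64.1 kcal/mol, the ethoxy member one of -70.5 kcal/mol: the ethoxy member is lower in reaction energy by 6.4 kcal/mol. The methyl member has a reaction energy of -58.6 kcal/mol in a conductor-like polarizable continuum model of acetonitrile, the ethoxy member one of -64.7 kcal/mol: the ethoxy member is lower in reaction energy by 6.1 kcal/mol. On paper, the ethoxy member's reaction forwards and the methyl member's backwards add up to an exchange, whose energy is the ethoxy member's reaction energy less the methyl member's. The step from the gas phase to the conductor-like model of acetonitrile changes the reaction energy of the methyl member by +5.5 kcal/mol and that of the ethoxy member by +5.8 kcal/mol; with its sign, the difference is -6.4 kcal/mol before and -6.1 kcal/mol after the change, 0.3 kcal/mol apart. The count for this class covers 79 pairs built from 92 reactions: one reaction energy shifts by 5.1 kcal/mol and a pair's difference by 0.7 kcal/mol (median sizes); in eight pairs out of ten the difference changes by 1.6 kcal/mol at most; 55 pairs can be ranked in the gas phase, and in the conductor-like model of acetonitrile the ranking is unchanged in 52, reversed in none and lost, as too close, in 3; this pair was itself counted. On a further pair from this class, carry the difference in the gas phase over unchanged; eight times out of ten the difference in the conductor-like model of acetonitrile lies within 1.6 kcal/mol of that; in 52 of the 55 ranked pairs the lower member stays the same; one reaction energy alone shifts by 5.1 kcal/mol in the median, at least double the 0.7 kcal/mol of a difference; the 1.6 kcal/mol reflects how the differences scatter, not how accurate the continuum model is. Held against that rule, this pair's difference changes by 0.3 kcal/mol, within the rule's 1.6 kcal/mol; the ranking is the same both times: the ethoxy member lies lower in the gas phase and in the conductor-like model of acetonitrile.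

How often such an estimate holds was counted on some computed cases of the class; for further cases it may hold less often.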